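At the reactant end of the path, before any bond has started to change, the atoms are joined as on the left of this reaction: `N#CC[N:7]=[N+:4]=[N-:8].CS(=O)(=O)/[CH:2]=[CH:1]/C>>CS(=O)(=O)[C@H:2]1[N:7](CC#N)[N:4]=[N:8][C@@H:1]1C`. The step drawn here, read from left to right, is a 1,3-dipolar cycloaddition of an azide to an alkene. The azide is azidoacetonitrile. Its chain of three nitrogens runs from N7 through N4 to N8. N7 carries the only substituent of the chain, a cyanomethyl group, whose methylene carbon stands between N7 and the cyano group. N4 is the middle atom of the chain and bears the formal positive charge. N8 is the unsubstituted end and bears the formal negative charge. The alkene is a sulfone with two reacting carbons, C2 and C1, and each of them carries one hydrogen. C2 bears a methylsulfonyl group, attached through sulfur, and that sulfur also carries two oxygens and a methyl group. C1 bears a methyl group. The methylsulfonyl group and the methyl group are drawn trans across the double bond.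

Two bonds form, and each joins one end of the azide to one carbon of the alkene. N7-C2 is a new bond between the substituted nitrogen and the sulfonyl-bearing carbon. N8-C1 is a new bond between the unsubstituted nitrogen and the methyl-bearing carbon. N7-N4 drops to a single bond, and C2-C1 drops to a single bond. The link between N4 and N8 is drawn as a double bond on both sides of the arrow. No bond of the reactants breaks, and no atom leaves. At the saddle point the reacting atoms form a ring of five atoms: C2, N7, N4, N8 and C1.

The product is one molecule with a ring of three nitrogens and two carbons. Going round this ring, C2 is joined to N7, N7 to N4, N4 to N8, N8 to C1, and C1 back to C2. The cyanomethyl group stays on N7, the methylsulfonyl group on C2 and the methyl group on C1. C2 and C1 are stereocentres as drawn, and the drawn product carries no formal charge. Energies are electronic, at B3LYP-D3(BJ)/def2-SVP in the gas phase, counted from the complex of the two partners; how far a bond has come means the share made of its change in Wiberg bond order between the path's two ends. 21.2 kcal/mol is the barrier, -19.8 kcal/mol the reaction energy. The saddle point in numbers: N7-C2 2.11 Å (bond order 0.37) and N8-C1 2.02 Å (bond order 0.43). On the mean the two forming bonds have come 40% of their way at the saddle point; the 434 steps of its class computed alike show a median of 35%, eight of ten between 26% and 39%: this step lies at the upper edge of that span, within a point of its end. Up to a reaction energy of -21.0 kcal/mol, their median, these steps make up the more downhill half, with saddle points at a median of 34%; the other half at 37%: in this class the bonds have come less far at the saddle points of the more downhill steps; this step is of the less downhill half. Three classes, computed alike and ordered by their median reaction energies, each with that median and, behind it, the median of how far the bonds have come at its saddle points: 120 steps of the kind an epoxidation of an alkene by a peracid (the Prilezhaev reaction): -52.6 kcal/mol, 28%; this step's own class, 434 steps: -21.0 kcal/mol, 35%; 74 steps of the kind a loss of dinitrogen from a 2,5-disubstituted tetrazole to a nitrile imine: +20.4 kcal/mol, 68%. In this step's class the bonds have come within 9 points of the class's median in eight of ten or more of the steps: so much to allow for on a next step of the class; less far the more downhill that next step is.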